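At the reactant end of the path, with every bond still as drawn, the molecule is `C[Si](C)(C)/[CH:7]=[CH:4]/[CH2:8][B:5]1OCCO1`; the other end of the path is `C[Si](C)(C)[C@@H:7]([CH:4]=[CH2:8])[B:5]1OCCO1`. As drawn, from left to right, this step is a 1,3-borotropic shift of an allylboron compound.

Read from left to right, the reactant holds a chain of three carbon atoms. C7 carries a trimethylsilyl group and one hydrogen, and a double bond, drawn trans, joins it to C4. C4 carries one hydrogen, and a single bond joins it to C8, a methylene carbon. C8 carries the boron atom B5. B5 has three bonds: one to C8 and two to oxygen. The boron atom, two oxygen atoms and two methylene carbons make up a five-membered ring, a cyclic boronic ester. The molecule is neutral, and the structures as drawn carry no formal charges.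

Four bonds change in this one step. B5-C7 forms and B5-C8 breaks. C8-C4 rises to a double bond, and C4-C7 drops to a single bond. The boron atom thus changes its carbon partner from one end of the three-carbon chain to the other, and the double bond changes its place within that chain.

The remaining connections are the same at both ends of the path. The trimethylsilyl group stays on C7, and the five-membered ring stays whole on the boron atom. Each of the three chain carbons keeps its hydrogens: one on C7, one on C4, two on C8.

The product therefore differs from the reactant at each reacting atom. C7 now carries four different groups: the trimethylsilyl group, the boron atom, a hydrogen and C4. It is a stereocentre, drawn with a defined configuration, and the reactant has no such centre. Silicon and boron now share one carbon. C4 and C8 form a vinyl group on C7, with C8 as its terminal methylene. B5 again has three bonds: one to carbon and two to oxygen.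

A bond's progress is the share made of its change in Wiberg bond order from end to end of the path; the energies, electronic, in the gas phase, at B3LYP-D3(BJ)/def2-SVP, count from the minimum at the reactant end of the path. 38.5 kcal/mol is the barrier, -3.8 kcal/mol the reaction energy. The saddle point in numbers: B5-C7 1.85 Å (bond order 0.51) and B5-C8 1.88 Å (bond order 0.48). There the two forming and breaking bonds have come 50% of their way on the mean; in its class, 135 steps computed alike, the median is 54% and eight of ten lie between 49% and 59%: this step lies at the lower edge of that span, within a point of its end. Up to a reaction energy of +4.5 kcal/mol, their median, these steps make up the less uphill half, with saddle points at a median of 52%; the other half at 54%: 2 points apart, the less uphill half the less far along, but step by step the tie is weak (a correlation of +0.49 between reaction energy and progress; under +0.50): in this class the two halves do not part clearly; this step is of the less uphill half. Beside two other classes computed alike, from the most downhill on, each with its median reaction energy and the median of how far the bonds have come at its saddle points: a 1,3-dipolar cycloaddition of a nitrile imine to an imine, 39 steps: -52.4 kcal/mol, 21%; a [2+2] cycloaddition of a ketene with a carbonyl compound to a beta-lactone, 376 steps: -30.4 kcal/mol, 34%; this step's class, 135 steps: +4.5 kcal/mol, 54%. On a next step of this step's class allow for 5 points to either side of the class's median: eight of ten or more of its steps lie within that.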